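Look first at what is drawn. The amino member is `N[c:7]1[o:2][cH:5][n:8][cH:4]1`, a five-membered ring in which O2 is bonded to C7 and to C5, N8 to C5 and to C4, and C4 to C7. The methyl member is `C[c:7]1[o:2][cH:5][n:8][cH:4]1`, the same ring atom for atom. What is changed? Only the group on C7. Where does C7 stand among the reacting atoms? It is bonded to O2, and O2 is one partner of the bond that goes: C5-O2 breaks. The varied group thus sits next to an atom that gives up a bond. In the products, `N[C:7]([O-:2])=[CH:4][N+:8]#[CH:5]` and `C[C:7]([O-:2])=[CH:4][N+:8]#[CH:5]`, the chain is open, O2 is drawn with a formal negative charge and N8 with a formal positive one.

What would you say with the drawings alone? A forecaster who saw no number expected charge to separate as the ring opens, with O2 becoming negative and the N8-C5 end becoming positive. The forecaster reasoned that the lone pair of an amino group on C7 could push electron density through C7 and C4 toward that positive end. It thought that a methyl group would offer much weaker donation. The forecaster argued that a donor beside the negative oxygen might count against the amino group, but it judged that this effect would be the smaller one. It therefore expected the amino member to have the lower barrier, by a clear margin.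

Now you need energies, and one convention for them: what follows is electronic energy at ωB97X-D3/def2-TZVP in the gas phase wherever nothing else is named, with each barrier counted from the reactant as the data set optimised it. The energies at ωB97X-D3/def2-TZVP are those of the data set of Grambow, Pattanaik and Green; the set checked for each saddle point that the motion of the imaginary mode fits the bonds that change and reports no path followed down from any of them; bond orders, charges and any energy named at B3LYP-D3(BJ)/def2-SVP are ours, on the data set's geometries. On which member opens over which barrier: the blind forecast that the amino member would have the lower barrier holds: the barrier in electronic energy at ωB97X-D3/def2-TZVP in the gas phase (above the reactant as the data set optimised it) for the amino member, 40.8 kcal/mol, is lower than that for the methyl member, 53.1 kcal/mol. How wide is the gap between the two? In the computed energies the barrier in electronic energy at ωB97X-D3/def2-TZVP in the gas phase (above the reactant as the data set optimised it) of the amino member lies 12.3 kcal/mol below that of the methyl member. As for its size, the blind forecast of 4.0 kcal/mol for the gap by which the amino member would lie below the other, both barriers taken in electronic energy at ωB97X-D3/def2-TZVP in the gas phase (above the reactant as the data set optimised it), came out 8.3 kcal/mol too small.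

Turn now to the two saddle points. Where do they stand between the two sides? In the calculation the transition state is late in both members. For the charges you need one more convention: charges are IAO charges and bond orders are Wiberg bond orders in the IAO basis, at B3LYP-D3(BJ)/def2-SVP on the data set's geometries. The group stands on C7, and its neighbour in the breaking bond is O2. Ask about that oxygen: the charge on O2 at the transition state of the methyl member, -0.44 e, is more positive than that at the transition state of the amino member, -0.47 e. The other partner of the breaking bond is C5, across the ring from the varied group, and there the charge on C5 at the transition state of the methyl member, -0.03 e, and that at the transition state of the amino member, -0.05 e, are about the same. What remains is the energy of the open product on each side: the reaction energy in electronic energy at ωB97X-D3/def2-TZVP in the gas phase (between the two sides as the data set optimised them) for the methyl member, 49.0 kcal/mol, is higher than that for the amino member, 33.9 kcal/mol.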